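Here is our case for today: `COC(OC)[C@@:6]1(C)[CH2:3][C:9](=O)[O:1]1>>COC(OC)[C:6](C)=[CH2:3].O=[C:9]=[O:1]`. The step drawn here, read from left to right, is a loss of carbon dioxide from a beta-lactone ([2+2] cycloreversion to an alkene).

Which bonds have to be made and broken? Two bonds break, C3-C9 and C6-O1. And what is made? You find no newly joined pair of atoms on the right: the two other bonds that change, C3-C6 and O1-C9, are already there on the left, drawn as single bonds.

Now read the reactant. Its ring has four members, and going round it you meet O1, C6, C3 and C9. What does each of these atoms bear? C6 carries four groups: O1, C3, a methyl group and a dimethoxymethyl group, whose carbon holds two methoxy groups and one hydrogen. C6 is also the stereocentre of the molecule, drawn with a defined configuration. C3 is a methylene with two hydrogens, set between C6 and C9. C9 is a carbonyl carbon, with a double bond to an unlabelled oxygen outside the ring and single bonds to C3 and O1. O1 is the ring oxygen, joined to C9 and C6.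

Where do the breaking bonds lie? C3-C9 joins the methylene to the carbonyl carbon. C6-O1 stands opposite it in the ring, joining the substituted carbon to the ring oxygen. The methyl group, the dimethoxymethyl group and the unlabelled oxygen stay attached as drawn.

What is new on the right? One molecule has become two. C3-C6 rises to a double bond, with C3 now a methylene end and C6 a stereocentre no longer, bearing its methyl and dimethoxymethyl groups. O1-C9 rises to a double bond, and C9 now stands between its two doubly bonded oxygens as carbon dioxide.

Both barriers count from the reactant at its lowest located minimum, at B3LYP-D3(BJ)/def2-SVP, with geometries and harmonic frequencies of that level, as an ideal gas at 298.15 K and 1 atm; in this class one molecule passes through the saddle point. A Gibbs free energy of activation adds to the electronic barrier the changes in zero-point energy, thermal enthalpy and, times minus the temperature, entropy. A correction of -3.3 kcal/mol leads from 38.2 kcal/mol in electronic energy to 34.9 kcal/mol in free energy. One molecule keeps its translation and nearly all its rotation: the entropy term alone comes to -1.2 kcal/mol. 170 reactions of the class are counted: their median correction is -2.9 kcal/mol, and four of five run from -3.4 kcal/mol to -2.3 kcal/mol; here it lies inside that range. A margin of 0.6 kcal/mol around the electronic barrier less 2.9 kcal/mol took in at least four in five of these reactions: keep it for a further reaction. Here: 35.3 kcal/mol with the median correction, 34.9 kcal/mol by the calculation: 0.4 kcal/mol apart, inside the margin.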